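The anion `[O-:1]O` carries its formal negative charge on O1, and O1 is bonded to a second oxygen that bears a hydrogen. In `C#C[CH2:4][Br:6]` the carbon C4 is a methylene group. On one side it holds the bromine Br6, on the other a terminal alkyne, whose triple bond stands unchanged in the product `C#CCOO`. The whole change, with labels, is `O[O-:1].C#C[CH2:4][Br:6]>>C#C[CH2:4][O:1]O.[Br-:6]`.

Comparing the two sides of that equation gives the list of bonds. O1-C4 forms. C4-Br6 breaks, and Br6 leaves as `[Br-]`, taking the negative charge that O1 had at the start. Nothing else in the drawn structures is touched: the oxygen-oxygen bond, the hydrogen on the outer oxygen and the alkyne all carry over.

Three things are open. Does the exchange at C4 pass through an intermediate or run through in one go? Where on the way does the transition state lie, and how high is it? And how do the two distances at C4 stand near each end of the path?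

To speak of how far a bond has come, a measure is needed: the bond orders are of Wiberg's kind, in the IAO basis. To speak of heights, a convention is needed as well: what follows is electronic energy at B3LYP-D3(BJ)/ma-def2-SVP (with p functions on hydrogen) in a conductor-like polarizable continuum model of acetonitrile wherever nothing else is named, with each barrier counted from the complex of the two partners; the geometries were optimised in that medium too.

The shape of the path is the thing to settle at the outset. According to the calculation, the path runs in one stage.

Now to the reactant end, where the points of interest are the distance from the charged oxygen to the methylene carbon and the state of the bond to bromine. The path shows that at 1% of the stretch of the path in which the bonds change the electronic energy at B3LYP-D3(BJ)/ma-def2-SVP (with p functions on hydrogen) in a conductor-like polarizable continuum model of acetonitrile is 3.0 kcal/mol above the complex of the two partners, with O1-C4 at 2.62 Å (bond order 0.07), C4-Br6 at 2.06 Å (0.84).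

Where is the top of the profile? On this path the transition state comes at 25% of the stretch of the path in which the bonds change. As for its character, judged by how far the bond changes have come, the transition state is early.

How high is that top? The geometry's own level yields a barrier of 4.4 kcal/mol in electronic energy above the complex of the two partners at B3LYP-D3(BJ)/ma-def2-SVP (with p functions on hydrogen) in a conductor-like polarizable continuum model of acetonitrile. A single-point energy on the same geometries gives a barrier of 7.9 kcal/mol in electronic energy above the complex of the two partners at ωB97M-V/def2-TZVP//B3LYP-D3(BJ)/ma-def2-SVP (with p functions on hydrogen) in a conductor-like polarizable continuum model of acetonitrile.

How does each of the two bonds progress along the stretch? For the new bond to oxygen, O1-C4 reaches half of its change at 57% of the stretch of the path in which the bonds change. For the bond to bromine, C4-Br6 reaches half of its change at 39% of that stretch.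

What remains is the product end. There the things to look at are the same two distances at C4, now with the oxygen close and the bromine on its way out as an anion, and the energy relative to the starting complex. In the computed path, at 97% of the stretch of the path in which the bonds change the electronic energy at B3LYP-D3(BJ)/ma-def2-SVP (with p functions on hydrogen) in a conductor-like polarizable continuum model of acetonitrile is 28.6 kcal/mol below the complex of the two partners, with O1-C4 at 1.54 Å (bond order 0.85), C4-Br6 at 2.94 Å (0.04).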